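Take the step `COC(=O)[N:1]=[N+:9]=[N-:3].C[C:2](C=O)=[CH2:7]>>COC(=O)[N:1]1[N:9]=[N:3][CH2:7][C@:2]1(C)C=O` and start with its bonds. Two bonds form, N1-C2 and N3-C7. C2-C7 drops to a single bond. N1-N9 drops to a single bond too. As drawn, from left to right, this step is a 1,3-dipolar cycloaddition of an azide to an alkene.

Now read the two partners with me, atom by atom. In the azide `COC(=O)[N:1]=[N+:9]=[N-:3]`, N1 carries the methoxycarbonyl group, N9 is the middle nitrogen with the positive formal charge, and N3 is the terminal nitrogen with the negative one. In the alkene `[CH2:7]=[C:2](C)C=O`, C2 carries a methyl group and an aldehyde group, and C7 is a methylene end. So you can see how the atoms pair up: N1, the nitrogen with the substituent, joins C2, the carbon with the substituents, and the terminal nitrogen N3 joins the methylene end C7.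

Follow the ring round in the product `COC(=O)[N:1]1[N:9]=[N:3][CH2:7][C@:2]1(C)C=O`. N1, N9, N3, C7 and C2 make a ring of five atoms, and N9 and N3 are joined by a double bond as drawn. C2 now carries four different groups: N1, C7, the methyl group and the aldehyde group. The methoxycarbonyl group on N1 appears unchanged, and so do the methyl and aldehyde groups on C2.

Two conventions before we walk the path. Unless something else is named, an energy here is an electronic energy at B3LYP-D3(BJ)/def2-SVP in the gas phase and a barrier is counted from the complex of the two partners. Also, the bond orders are of Wiberg's kind, in the IAO basis. The path runs in one stage.

Keep your eye on N1-C2 and N3-C7: at 23% of the stretch of the path in which the bonds change, the electronic energy at B3LYP-D3(BJ)/def2-SVP in the gas phase is 16.1 kcal/mol above the complex of the two partners, with N1-C2 at 2.37 Å (bond order 0.11), N3-C7 at 2.32 Å (0.19).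

Where does the transition state lie? The transition state is reached at 43% of the stretch of the path in which the bonds change.

And how high is that point? The calculation gives a barrier of 18.7 kcal/mol at B3LYP-D3(BJ)/def2-SVP in the gas phase, in electronic energy, above the complex of the two partners. Beside it stands a barrier of 23.8 kcal/mol at ωB97M-V/def2-TZVP//B3LYP-D3(BJ)/def2-SVP in the gas phase, in electronic energy, above the complex of the two partners.

How far have the two forming bonds come there? The two forming bonds have made 34% of their change in bond order at the transition state, on average: by that measure (under 40% early, over 60% late) it is early; where it lies on the way, in per cent of the stretch, is another measure.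

At the transition state the reacting atoms form a ring of five atoms, and the arrangement is s-cis: the carbonyl group on C2 has its oxygen on the same side of its bond to C2 as the double bond C2-C7.

Now take N1-C2 and N3-C7 once more: at 98% of the stretch of the path in which the bonds change, the electronic energy at B3LYP-D3(BJ)/def2-SVP in the gas phase is 9.9 kcal/mol below the complex of the two partners, with N1-C2 at 1.64 Å (bond order 0.83), N3-C7 at 1.49 Å (0.98).

The path goes on beyond the point at 98% of that stretch: the energy there is still 10.1 kcal/mol above the minimum at the product end of the path. In the calculation, the step has a -20.0 kcal/mol reaction energy at B3LYP-D3(BJ)/def2-SVP in the gas phase, in electronic energy, between the minima at the two ends of the path.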